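Here is `c1c[c:1](ccc1Cl)[C:3](=[O:6])[N:4]([CH2:2]C)[c:5]1nnc(-c2cccc(F)c2)s1`, molecule A. I enter at the fluorinated benzene ring, cross the aromatic ring of sulfur and nitrogen, and reach C5, which is bonded to N4. N4 also holds C2 of the ethyl group and C3. C3 is the carbonyl carbon, and it carries O6 and C1 of a chlorinated benzene ring.

Now `[N:13]([CH2:14]c1c(ccc(c1)OC)OC)([c:12]1[cH:7]cccc1Cc1ccccc1)[C:9](=[O:10])[CH2:11][F:8]`, molecule B. I enter at the dimethoxybenzene ring, pass through C14 and reach N13. N13 also holds C12 of a benzene ring, with a benzyl group on the neighbouring ring carbon. Its last partner is C9, the carbonyl carbon, which carries O10 and C11, and C11 bears F8.

In each the step is a rotation about the carbon-nitrogen bond in an N-aryl amide. I compare the axes. In each, the nitrogen holds an aromatic ring and a carbon outside any ring, and the carbonyl carbon holds an oxygen. They part at the other neighbours: C3 holds a benzene ring and C9 holds a fluorinated carbon, while N4 holds the ring of sulfur and nitrogen and N13 holds a benzene ring.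

Behind the geometries and energies stands OrbMol v2 (a neural network potential). I take molecule A first and keep my eye on its carbonyl oxygen. The zero is the starting form, in gas-phase electronic energy. I read a climb of 11.9 kcal/mol to the saddle point for molecule A. One starting conformer of each molecule was followed. C5 and C2 of molecule A trade places: C5 is on the side of O6 before the turn, C2 after the turn. C3-N4 of molecule A reads 1.45 Å at the saddle, against 1.38 Å before the turn and 1.39 Å after the turn. C3-C1 of molecule A turns as well on the way. The end of molecule A lies 1.9 kcal/mol above the start. OrbMol v2 imitates ωB97M-V in def2-TZVPD.

I move to the other drawing and follow O10 in the same way. Then comes a climb of 19.1 kcal/mol to the saddle point for molecule B, paired with a barrier of 16.7 kcal/mol for the way back of molecule B. The second minimum of molecule B sits 2.4 kcal/mol above the first. Before the turn C14 of molecule B stands on the side of O10, and after the turn C12 does. At the transition state both groups on N13 of molecule B lean toward O10, one on each face of the carbonyl plane. The torsion angle O10-C9-N13-C14 of molecule B goes from about -5° before the turn to 69° in the transition state and to about 175° after the turn. At the transition state the dihedral angle O10-C9-N13-C12 of molecule B comes to -68°; it is about -160° before the turn and about 0° after the turn. C9-N13 of molecule B goes from 1.36 Å before the turn to 1.43 Å at the transition state and to 1.36 Å after the turn. Before the turn the sum of the three bond angles at N13 of molecule B is 356°, at the transition state about 345°, after the turn 360°. At the transition state C9-O10 of molecule B comes to 1.20 Å; it is 1.22 Å before the turn and 1.22 Å after the turn. The twist about N13-C12 (zero when flat) of molecule B reads about 80° at the transition state, against about 85° before the turn and about 80° after the turn. Before the turn the dihedral angle N13-C9-C11-F8 of molecule B is about 45°, at the transition state 30°, after the turn about -60°. Each molecule has a single located transition state here, and others may exist. The group joined through C9-C11 of molecule B turns as well. Molecule A passes over a barrier 7.2 kcal/mol lower than that of molecule B. I set both climbs side by side and look back along each drawing, from the fluorinated benzene ring of the first to the dimethoxybenzene ring of the second. The molecules differ in more than the groups next to the axis.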